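`C/[N:9]=[N+:2](\C)[N-:1]C.C[Se][CH:3]=[CH2:6]`

Here is the drawing, with a methyl group on each of N9, N2 and N1 and a methylseleno group on C3: `C/[N:9]=[N+:2](\C)[N-:1]C.C[Se][CH:3]=[CH2:6]>>C[Se][C@H:3]1[N:1](C)[N:2](C)[N:9](C)[CH2:6]1`. As drawn, from left to right, this step is a 1,3-dipolar cycloaddition of an azimine to an alkene. What are you looking at on the left? The azimine is an open chain of three nitrogens, N9, N2 and N1. N9 is joined to N2 by a double bond, N2 carries the formal plus charge, and N1, at the other end of the chain, carries the formal minus charge. Its partner is methyl vinyl selenide, an alkene in which C3 bears one hydrogen and the selenium, and C6 is a methylene end. And on the right? You have one neutral molecule with a saturated ring of five atoms: C3, N1, N2, N9 and C6. Each nitrogen bears a methyl group, and C3 bears the methylseleno group and a hydrogen. C3 is drawn there with a defined configuration. Which bonds are new? There are two: N9-C6 forms at one end of the chain, and N1-C3 forms at the other. And what is gone? Both double bonds are: N9-N2 drops to a single bond, and C6-C3 drops to a single bond. The formal charges on N2 and N1 are gone as well. Electronic energies in the gas phase are used throughout; one set of geometries, optimised at B3LYP-D3(BJ)/def2-SVP, serves both levels; a reaction energy is the difference between the separate, relaxed molecules of the two sides. From M06-2X/def2-TZVP to ωB97M-V/def2-TZVP this step's reaction energy goes from -32.6 kcal/mol to -34.6 kcal/mol; that is a shift of -2.0 kcal/mol. Within the class, over 232 counted steps, the shift has a median of -2.1 kcal/mol, eight of ten from -2.6 kcal/mol to -1.2 kcal/mol; this step, one of those counted, lies inside that span. For a further step of this class, take 2.1 kcal/mol off its reaction energy at M06-2X/def2-TZVP to estimate the one at ωB97M-V/def2-TZVP, give or take 0.9 kcal/mol, that span's farthest reach from its median; the margin tells how well the one level can stand in for the other in this class, not how accurate either is. Applied to this step, the rule turns -32.6 kcal/mol into -34.7 kcal/mol (less 2.1 kcal/mol), where ωB97M-V/def2-TZVP gives -34.6 kcal/mol; the difference, 0.1 kcal/mol, is inside the margin.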